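Look first at `CC[C@H:3]([CH2:2]C=O)[O:8][C:9](=[S:1])SC`: C3 carries an ethyl group and O8, and O8 leads on to C9, which bears the thione sulfur S1 and a methylthio group. Next door, C2 carries H2 and an aldehyde group. Here is the step as drawn: `CC[C@H:3]([CH2:2]C=O)[O:8][C:9](SC)=[S:1]>>CC/[CH:3]=[CH:2]/C=O.CS[C:9](=[O:8])[SH:1]`.

As drawn, from left to right, this step is a Chugaev elimination.

The S1-H2 bond forms, and the C2-H2 and C3-O8 bonds break. C2-C3 rises to a double bond, O8-C9 rises to a double bond, and C9-S1 drops to a single bond. At the transition state the reacting atoms form a ring of six atoms.

What should the aldehyde on C2 do to the barrier? The forecaster reasoned that it should make H2 unusually acidic and ease the negative character developing on C2. It reasoned that this should bring the barrier down from that of a plain alkyl case. The forecaster expected the conjugation of the new double bond with the aldehyde to reach into the transition state as well. The forecaster reasoned that the bonds broken and made should cost energy on balance. It expected the new carbonyl on C9 and that conjugation to repay this, leaving the step mildly downhill.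

So how high is the climb? Here the level is ωB97M-V/def2-TZVP//B3LYP-D3(BJ)/def2-SVP in the gas phase, energies are told in electronic energy and a barrier is measured from the reactant at its lowest located minimum, save where something else is named. The calculation arrives at a 37.4 kcal/mol barrier at ωB97M-V/def2-TZVP//B3LYP-D3(BJ)/def2-SVP in the gas phase, in electronic energy, above the reactant at its lowest located minimum. On the height of the climb, the blind forecast of 29.0 kcal/mol for the barrier in electronic energy above the reactant at its lowest located minimum at ωB97M-V/def2-TZVP//B3LYP-D3(BJ)/def2-SVP in the gas phase was 8.4 kcal/mol too low.

Now go through the kinds of energy. With zero-point energy you have a 32.7 kcal/mol barrier at ωB97M-V/def2-TZVP//B3LYP-D3(BJ)/def2-SVP in the gas phase, in electronic energy with zero-point energy, above the reactant at its lowest located minimum. Enthalpy brings a 32.9 kcal/mol barrier at ωB97M-V/def2-TZVP//B3LYP-D3(BJ)/def2-SVP in the gas phase, in enthalpy, above the reactant at its lowest located minimum. Free energy gives a 32.0 kcal/mol barrier at ωB97M-V/def2-TZVP//B3LYP-D3(BJ)/def2-SVP in the gas phase, in free energy (harmonic, 1 atm), above the reactant at its lowest located minimum.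

The treatment of low modes after Grimme places each vibration's entropy between that of a harmonic oscillator and that of a free rotor, closer to the rotor the softer the vibration, while zero-point energy and enthalpy stay harmonic. That treatment yields a 32.4 kcal/mol barrier at ωB97M-V/def2-TZVP//B3LYP-D3(BJ)/def2-SVP in the gas phase, in free energy (low modes after Grimme, 1 atm), above the reactant at its lowest located minimum. Change the standard state and you read a 32.0 kcal/mol barrier at ωB97M-V/def2-TZVP//B3LYP-D3(BJ)/def2-SVP in the gas phase, in free energy (harmonic, 1 M), above the reactant at its lowest located minimum. With both changes in place you have a 32.4 kcal/mol barrier at ωB97M-V/def2-TZVP//B3LYP-D3(BJ)/def2-SVP in the gas phase, in free energy (low modes after Grimme, 1 M), above the reactant at its lowest located minimum.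

From where do you count? This path offers a second starting point, and from it you get a 33.5 kcal/mol barrier at ωB97M-V/def2-TZVP//B3LYP-D3(BJ)/def2-SVP in the gas phase, in electronic energy, above the minimum at the reactant end of the path.

Where does the step lead? The path ends with a 1.1 kcal/mol reaction energy at ωB97M-V/def2-TZVP//B3LYP-D3(BJ)/def2-SVP in the gas phase, in electronic energy, between the minima at the two ends of the path. The geometry level has a 0.0 kcal/mol reaction energy at B3LYP-D3(BJ)/def2-SVP in the gas phase, in electronic energy, between the minima at the two ends of the path. The separated products come with a 9.7 kcal/mol reaction energy at ωB97M-V/def2-TZVP//B3LYP-D3(BJ)/def2-SVP in the gas phase, in electronic energy, between the separate, relaxed molecules of the two sides. The blind forecast of -4.0 kcal/mol for the reaction energy in electronic energy between the separate, relaxed molecules of the two sides at ωB97M-V/def2-TZVP//B3LYP-D3(BJ)/def2-SVP in the gas phase was 13.7 kcal/mol too low.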